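Groups at the reacting atoms, as drawn in `C[CH:2](C[CH:7]=[O:6])[C:8](=O)[NH2:1]>>C[CH:2]1C[CH:7]1[OH:6].O=[C:8]=[NH:1]`: C2 is a methine carbon carrying a methyl group, the amide carbon C8 and a methylene that leads on to the aldehyde carbon C7. The steps of one class all share one pattern of changing bonds between the same elements; in this step a carbon-carbon bond forms, a hydrogen-oxygen bond forms, a carbon-carbon bond breaks, a hydrogen-nitrogen bond breaks, a carbon-nitrogen single bond becomes a double bond and a carbon-oxygen double bond becomes a single bond; the members are steps that start from one molecule, taken from a public data set and computed anew. The sorting looks at the changing bonds and at which of them share an atom, at nothing beyond in the molecule; the members hold up to 10 non-hydrogen atoms.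

The reactant is one open chain with a primary amide at one end and an aldehyde at the other. C7 bears one hydrogen and is double-bonded to O6. C8 bears its carbonyl oxygen and the nitrogen N1, and H1 is one of the two hydrogens on N1. C2-C8 breaks and C2-C7 forms in the same step. N1-H1 breaks and O6-H1 forms, which hands H1 from nitrogen to oxygen. C7-O6 drops to a single bond, and C8-N1 rises to a double bond. At the saddle point the reacting atoms C2, C7, O6, H1, N1 and C8 form a ring of six atoms. One molecule gives two. The first product is new in its three-membered carbon ring, closed by C2-C7 across the methylene, with a hydroxyl group on C7 and the methyl group on C2. The second product is isocyanic acid, built from C8, its oxygen, N1 and the hydrogen remaining on N1.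

The geometries come from B3LYP-D3(BJ)/def2-SVP; the barriers, electronic energies in the gas phase, count from the minimum at the reactant end of the path. This step's barrier reads 66.4 kcal/mol at B3LYP/def2-SVP and 66.3 kcal/mol at B3LYP-D3(BJ)/def2-SVP, a move by -0.1 kcal/mol. Of its class 60 steps are computed alike: for them that move has a median of -0.8 kcal/mol, and eight of ten lie between -2.0 kcal/mol and +0.3 kcal/mol: this step lies inside that span. The class moves by -0.8 kcal/mol in the median, by less than its allowance; on a single step the median may help or not; for a next step computed alike expect the barrier at B3LYP-D3(BJ)/def2-SVP within 1.2 kcal/mol of its barrier at B3LYP/def2-SVP plus the class's median: eight of ten or more of the counted steps lay inside. This step's own barriers, 66.4 kcal/mol at B3LYP/def2-SVP and 66.3 kcal/mol at B3LYP-D3(BJ)/def2-SVP, differ by 0.1 kcal/mol; the class's median added gives a sum of 65.6 kcal/mol, 0.7 kcal/mol away: within the allowance; here the barrier at B3LYP/def2-SVP taken as it is lies nearer than the sum. The 60 steps counted include this step.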